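`O=C1CC[N+:5](=[CH2:3])[N-:7]1.c1cc([C:1]#[CH:6])ccn1>>O=C1CC[N:5]2[CH2:3][CH:6]=[C:1](c3ccncc3)[N:7]12`

`O=C1CC[N+:5](=[CH2:3])[N-:7]1.N#CC[C:1]#[CH:6]>>N#CC[C:1]1=[CH:6][CH2:3][N:5]2CCC(=O)[N:7]21`

The pair shown is made of two reactions of a single class: from left to right as drawn, a 1,3-dipolar cycloaddition of an azomethine imine to an alkyne each time.

A single group is changed between the two reactions: C1 bears a 4-pyridyl group in the 4-pyridyl member and a cyanomethyl group in the cyanomethyl member. On the left-hand side of both stands the azomethine imine, a five-membered ring with a carbonyl group. In it, N5 carries the positive formal charge and a double bond to the methylene carbon C3, and the adjacent N7 carries the negative formal charge. Its partner is a terminal alkyne, with C1 triple-bonded to C6 and a hydrogen on C6. On the right-hand side, each member has one uncharged molecule with two fused five-membered rings. These rings share N5 and N7, and the new ring runs through N5, C3, C6, C1 and N7. Two bonds form, C3-C6 and N7-C1, and none breaks. C3-N5 drops to a single bond, and C6-C1 drops to a double bond. The changed group stands directly on C1, an atom whose bonds change: on the left-hand side C1 is an alkyne carbon, and on the right-hand side it is a ring carbon joined to N7 and double-bonded to C6. In the 4-pyridyl member the attached atom is a ring carbon, with the ring nitrogen opposite it across the pyridine ring. In the cyanomethyl member the attached atom is a methylene carbon, which carries the cyano group.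

Lower means further towards the negative; at 1.0 kcal/mol or less apart, two reaction energies are too close to call; right-hand side less left-hand side, taken between the separate, relaxed molecules of the two sides: that is either member's reaction energy; the same structures, those optimised in the gas phase, are used in both media; neither the kind of energy nor the level changes: each number is an electronic reaction energy at B3LYP-D3(BJ)/def2-SVP.

Taken in the gas phase, the reaction energy is -60.2 kcal/mol in the 4-pyridyl member's case and -65.4 kcal/mol in the cyanomethyl member's; the difference comes to 5.2 kcal/mol, and the lower value belongs to the cyanomethyl member.

In a conductor-like polarizable continuum model of acetonitrile the reaction energy of the 4-pyridyl member is -52.2 kcal/mol and that of the cyanomethyl member -55.3 kcal/mol: the cyanomethyl member is lower in reaction energy by 3.1 kcal/mol.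

Run the cyanomethyl member's reaction forwards and the 4-pyridyl member's backwards, on paper: the energy of that exchange is the cyanomethyl member's reaction energy less the 4-pyridyl member's.

The shifts from the gas phase to the conductor-like model of acetonitrile are +8.0 kcal/mol (the 4-pyridyl member) and +10.1 kcal/mol (the cyanomethyl member); the difference was -5.2 kcal/mol and becomes -3.1 kcal/mol: a change of 2.1 kcal/mol.

For this class the count runs over 79 pairs, which draw on 92 reactions: one reaction energy shifts by 5.1 kcal/mol and a pair's difference by 0.7 kcal/mol (median sizes); in eight pairs out of ten the difference changes by 1.6 kcal/mol at most; for the 55 pairs that can be ranked in the gas phase, the ranking in the conductor-like model of acetonitrile is the same in 52, reversed in none and too close to call in 3; this pair is part of that count.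

Looking ahead to the next pair of this class, the difference in the gas phase serves as the estimate in the conductor-like model of acetonitrile, to within 1.6 kcal/mol eight times out of ten; of the 55 ranked pairs the ranking survives in 52; one reaction energy alone shifts by 5.1 kcal/mol in the median, at least double the 0.7 kcal/mol of a difference; the accuracy of the continuum model is not what these counts test.

This pair's own difference changes by 2.1 kcal/mol between the two settings, outside the rule's 1.6 kcal/mol; in the gas phase as in the conductor-like model of acetonitrile, the lower reaction energy belongs to the cyanomethyl member.

How often such an estimate holds was counted on some computed cases of the class; for further cases it may hold less often.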